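Start with what survives the step: every bond stays put, and the first and last structures carry one and the same drawing. The step, each time, is a turn around the bond from carbon to nitrogen of a tertiary amide. The pair to compare is `COCCCNc1cc(-n2nc(C)c3c2[CH2:5][N:4]([C:3]([c:1]2ccc(C)cc2)=[O:2])[CH2:6]C3=O)ccc1C(N)=O`, case A, turning about C3-N4, and `O=[N+]([O-])c1cc(C(F)(F)F)cc2c1[s:9][c:7]([C:11]([N:8]1[CH2:10]CCC[CH2:13]1)=[O:12])[n+]2[O-]`, case B, turning about C11-N8. The source of both geometries and energies is the neural network potential OrbMol v2. At the moving part the drawings share a pattern: a carbonyl carbon, C3 or C11, carries an aromatic ring on its far side and meets a nitrogen, N4 or N8, that sits in a six-membered ring with a methylene on each flank. The details part ways. In case A, C5 hangs on a fused pyrazole ring and C6 on a ketone carbon, while in case B the nitrogen sits in a saturated piperidine ring. On the far side of the carbonyl, C1 belongs to a benzene ring with a para methyl group, whereas C7 lies in a five-membered ring between S9 and a nitrogen carrying an oxygen.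

Case A first. C6 and C5 of case A trade places: C6 is on the side of O2 at the outset, C5 at the finish. C3-C1 of case A turns as well on the way. At the outset C3-N4 of case A is 1.38 Å, at the top 1.45 Å, at the finish 1.38 Å. The measure is gas-phase electronic energy, from the starting minimum. The path over the top gives a 12.0 kcal/mol barrier for case A. Each barrier comes from one starting conformer only. The second minimum of case A sits 1.2 kcal/mol above the first. OrbMol v2 was fitted to ωB97M-V in def2-TZVPD.

Case B now, with a fuller set of notes. At the outset C10 of case B stands on the side of O12, and at the finish C13 does. The drawing makes C10 and C13 of case B equivalent: the two ends differ only in how the rest is folded. Next come the torsions that track the turn. The torsion angle O12-C11-N8-C13 of case B is about 170° at the outset, 67° at the top and about 5° at the finish. The torsion O12-C11-N8-C10 of case B moves from about -5° through -60° at the top to about -170°. At the top C10 and C13 of case B straddle the carbonyl plane and lean toward O12. At the outset C11-N8 of case B is 1.34 Å, at the top 1.41 Å, at the finish 1.34 Å. The total of the bond angles around N8 of case B moves from 360° through about 335° at the top to 360°. Then the bonds at the carbonyl carbon get their turn. C11-O12 of case B reads 1.21 Å at the top, against 1.22 Å at the outset and 1.22 Å at the finish. C11-C7 of case B goes from 1.50 Å at the outset to 1.48 Å at the top and to 1.50 Å at the finish. A turn about C11-C7 of case B comes with the motion. The twist about C11-C7 (zero when flat) of case B reads about 25° at the top, against about 40° at the outset and about 40° at the finish. The path over the top takes a climb of 18.4 kcal/mol to the saddle point for case B. The end of case B lies at 0.1 kcal/mol against the start, which counts as level. Each molecule has one computed saddle point here, and more may exist.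

Now put the cases side by side. From case A to case B the barrier goes up by 6.4 kcal/mol. Before reading anything into that gap, note the far ends of the drawings: case A carries a primary amide and a methoxypropylamino chain on a distant benzene ring, and case B has nitro and trifluoromethyl groups on the benzene ring fused to its five-membered ring. The molecules differ in more than the groups next to the axis.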